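`c1coc([CH2:5][OH:4])n1.C[CH:2]=[O:8]`

Two bonds have to be made, H5-C2 and H4-O8, and two broken, H5-C5 and O4-H4, in `c1coc([CH2:5][OH:4])n1.C[CH:2]=[O:8]>>c1coc([CH:5]=[O:4])n1.C[CH2:2][OH:8]`. As drawn, from left to right, this step is an uncatalysed transfer of two hydrogens from an alcohol to a carbonyl group.

Which molecule gives up the hydrogens? It is the alcohol `[OH:4][CH2:5]c1ncco1`. Its five-membered oxazole ring holds one oxygen and one nitrogen, and the ring carbon between those two carries C5. C5 bears O4, H5 and one further hydrogen, and O4 bears H4.

Which molecule takes them up? It is acetaldehyde, `C[CH:2]=[O:8]`. C2 bears a methyl group, one hydrogen and O8, the carbonyl oxygen.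

What becomes of the carbon-oxygen bonds? C5-O4 rises to a double bond, and C2-O8 drops to a single bond.

What stands on the right? The aldehyde `[O:4]=[CH:5]c1ncco1` has C5 bearing O4, the ring and one hydrogen. Ethanol, `C[CH2:2][OH:8]`, has the former H5 on C2 and the former H4 on O8.

Every barrier is taken from the separated molecules; a solvent model enters by single points alone, on the geometries optimised in the gas phase; all barriers rest on electronic energies from B3LYP-D3(BJ)/def2-SVP. For this step the calculation gives a barrier of 22.4 kcal/mol in the gas phase and of 23.2 kcal/mol in a conductor-like polarizable continuum model of acetonitrile; that makes a shift of +0.8 kcal/mol. Across the 249 steps counted in this class, the median shift of the barrier is +2.4 kcal/mol; eight of ten lie between +1.7 kcal/mol and +3.0 kcal/mol; this step, itself counted, lies below that span. Should a further step of the class come up, add 2.4 kcal/mol to the value in the gas phase, and the result estimates that step's barrier in the conductor-like model of acetonitrile; the margin that goes with the estimate is 0.7 kcal/mol, the farthest that the span runs from its median; the margin is as wide as the shift scatters in the class and says nothing of a model's accuracy. Taking this step as the case, 22.4 kcal/mol plus 2.4 kcal/mol is 24.8 kcal/mol, beside 23.2 kcal/mol computed in the conductor-like model of acetonitrile, so that 1.6 kcal/mol lies between the two, outside the margin; without the 2.4 kcal/mol of the rule the gap is 0.8 kcal/mol, the smaller of the two: here the 2.4 kcal/mol takes the estimate further off. B3LYP-D3(BJ)/def2-SVP puts this step's gas-phase barrier too low: on the same geometries ωB97M-V/def2-TZVP gives 32.0 kcal/mol.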